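`O=C(C(F)(F)F)/[CH:1]=[S+:3]/[O-:8].FC(F)(F)[C:9]#[CH:4]`

C1-C4 and O8-C9 are the two bonds I have to form in `O=C(C(F)(F)F)/[CH:1]=[S+:3]/[O-:8].FC(F)(F)[C:9]#[CH:4]>>O=C(C(F)(F)F)[C@@H:1]1[S:3][O:8][C:9](C(F)(F)F)=[CH:4]1`. The step drawn here, read from left to right, is a 1,3-dipolar cycloaddition of a sulfine (a thiocarbonyl oxide) to an alkyne. This sulfine has two forms, and this step starts from the one with the larger group on carbon across from the oxygen; its barrier and reaction energy count from that form alone.

Now I read the drawing. C1 bears a carbonyl group that ends in a trifluoromethyl group, and C1 is double-bonded to S3. S3 carries O8. On the alkyne, C9 bears a trifluoromethyl group and C4 bears hydrogen. C1-C4 closes one side and O8-C9 closes the other, so a ring of five atoms results: C1, S3, O8, C9, C4. C1-S3 drops to a single bond. C4-C9 drops to a double bond.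

I have my questions. How high is the barrier? Counted from where? How far does the number move when I keep the geometries and change the level? Where does the step end?

I fix the convention now: the setting, unless another is named: electronic energy, ωB97M-V/def2-TZVP//B3LYP-D3(BJ)/def2-SVP, the gas phase, with a barrier measured from the separated molecules. For the saddle point the calculation finds a 21.5 kcal/mol barrier at ωB97M-V/def2-TZVP//B3LYP-D3(BJ)/def2-SVP in the gas phase, in electronic energy, above the separated molecules.

Two partners also offer a second starting point, the complex they form. From that minimum I get a 24.1 kcal/mol barrier at ωB97M-V/def2-TZVP//B3LYP-D3(BJ)/def2-SVP in the gas phase, in electronic energy, above the complex of the two partners.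

I also want the gap between the two zeros at the level of the geometries. Counted from the complex of the two partners the barrier in electronic energy at B3LYP-D3(BJ)/def2-SVP in the gas phase is 5.5 kcal/mol higher than counted from the separated molecules. Keep basis-set superposition in mind: with a double-zeta basis, partners that sit close use each other's basis functions, so the complex and the saddle point both come out a few kcal/mol too low relative to the separated molecules.

Next I hold the structures still and change the method alone. With the saddle point and the minima on both sides kept as optimised at B3LYP-D3(BJ)/def2-SVP, the barrier in electronic energy above the separated molecules in the gas phase comes to 10.5 kcal/mol at B3LYP-D3(BJ)/def2-SVP, 15.6 kcal/mol at M06-2X/6-311+G(d,p), 13.3 kcal/mol at M06-2X/6-31G(d), 24.4 kcal/mol at ωB97X-D/def2-TZVP and 21.5 kcal/mol at ωB97M-V/def2-TZVP.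

I take the shifts one by one. First, going from B3LYP-D3(BJ)/def2-SVP to M06-2X/6-31G(d)//B3LYP-D3(BJ)/def2-SVP, in electronic energy in the gas phase, raises the barrier, counted from the separated molecules, by 2.8 kcal/mol. Next, going from B3LYP-D3(BJ)/def2-SVP to M06-2X/6-311+G(d,p)//B3LYP-D3(BJ)/def2-SVP, in electronic energy in the gas phase, raises the barrier, counted from the separated molecules, by 5.1 kcal/mol. Then, going from B3LYP-D3(BJ)/def2-SVP to ωB97X-D/def2-TZVP//B3LYP-D3(BJ)/def2-SVP, in electronic energy in the gas phase, raises the barrier, counted from the separated molecules, by 13.9 kcal/mol.

Now I go to the end of the path, the closed ring. The step shows a -51.7 kcal/mol reaction energy at ωB97M-V/def2-TZVP//B3LYP-D3(BJ)/def2-SVP in the gas phase, in electronic energy, between the minima at the two ends of the path. It also shows a -59.5 kcal/mol reaction energy at B3LYP-D3(BJ)/def2-SVP in the gas phase, in electronic energy, between the minima at the two ends of the path.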